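Look at what stands on the ring in this reaction: `CC(C)(C)[C:1]1=[CH:4][CH2:7][N:6]=[N:9][CH2:5]1>>CC(C)(C)[C:1]([CH:4]=[CH2:7])=[CH2:5].[N:6]#[N:9]`. C1 bears a tert-butyl group, the one substituent in the molecule. Its ring neighbours are C4, with one hydrogen, and C5, a methylene group bonded directly to N9. As drawn, from left to right, this step is a retro-Diels-Alder loss of dinitrogen from a 3,6-dihydropyridazine to a diene.

What is the reactant, then? It is a ring of six atoms, four carbons and two nitrogens, and you read it round as C1, C4, C7, N6, N9, C5. It holds two double bonds, one between C1 and C4 and one between N6 and N9; every other bond in the ring is single. Which atoms carry hydrogen? C4 has one, C7 has two, C5 has two, and the nitrogens have none. Each nitrogen has one carbon neighbour: N6 is bonded to C7 and N9 to C5. C5 is attached directly to the carbon with the tert-butyl group, and C7 is reached from that carbon through C4.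

Which bonds break? Two, both between carbon and nitrogen: C7-N6 and C5-N9. No bond forms between atoms that were apart in the reactant, and the other changes are changes of order. C7-C4 rises to a double bond. C1-C5 rises to a double bond. C4-C1 drops to a single bond. N9-N6 rises to a triple bond.

And what do you get? Two molecules result. One is `N#N`, whose two atoms bear nothing but each other. The other is the open-chain diene `[CH2:7]=[CH:4][C:1](=[CH2:5])C(C)(C)C`, with methylene ends at C7 and C5, one hydrogen on C4 and the tert-butyl group on C1.

Both barriers count from the reactant at its lowest located minimum, at B3LYP-D3(BJ)/def2-SVP in the gas phase, with geometries and harmonic frequencies of that level; in this class one molecule passes through the saddle point. Vibrations keep half a quantum each even at absolute zero: the zero-point energy; its change on the way to the saddle point goes into the barrier. 11.2 kcal/mol in electronic energy, 9.3 kcal/mol with zero-point energy: a correction of -1.9 kcal/mol. 337 reactions of the class are counted: their median correction is -1.8 kcal/mol, and four of five run from -2.0 kcal/mol to -1.6 kcal/mol. A margin of 0.2 kcal/mol around the electronic barrier less 1.8 kcal/mol took in at least four in five of these reactions: keep it for a further reaction. For this reaction the median correction gives 9.4 kcal/mol, the computed barrier 9.3 kcal/mol: a gap of 0.1 kcal/mol, inside the margin.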